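What does it cost to make the one new carbon-carbon bond in this step? I write the reaction down: `CC(C)(C)c1ccc(Oc2cc(ccc2)[C@@H]2SCC(N2[CH:5]CCCC)=O)cc1.[CH:4](=[CH2:6])C#N>>c1(C(C)(C)C)ccc(Oc2cccc(c2)[C@@H]2SCC(=O)N2[C@@H:5](CCCC)[CH2:6][CH:4]C#N)cc1`. What happens here is an addition of a carbon radical to an alkene bearing an acceptor group.

I read the substrate. C5 is the radical centre. It carries a butyl chain and the ring nitrogen. That ring has five atoms, and it holds a sulfur and a carbonyl group. The ring carbon between sulfur and nitrogen bears a benzene ring, linked through oxygen to a second benzene ring with a tert-butyl group.

Now the acrylonitrile. C6 is its methylene carbon, and C4 bears the cyano group. I compare the two sides of the drawing. C5-C6 forms, and C6-C4 turns into a single bond. In the product the radical centre sits on C4, beside the cyano group.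

Two questions are open. How long is the forming bond at the saddle point? How far has the double bond stretched there? I take the pictures one by one. In the reactant I find a C6-C4 length of 1.33 Å at the reactant end of the path. The transition state has C5-C6 at 2.26 Å in the transition structure and C6-C4 measuring 1.36 Å at the transition state. The product has C5-C6 of length 1.54 Å in the path's last minimum and C6-C4 measuring 1.49 Å at the path's end.

That gives me the geometry. I turn to the energy. For this, the measure is gas-phase free energy (1 atm, 298 K, low modes after Grimme), from the complex of both partners. Structures and energies were produced by a neural network potential, OrbMol v2. The calculation puts the climb at a 9.1 kcal/mol barrier. Where does the product stand? I write down a -17.9 kcal/mol reaction energy between the two end minima. Only one starting conformer and arrangement of the partners was followed. The potential was trained to match ωB97M-V in def2-TZVPD.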